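The job is read off `C/[C:8](C[C:7](=O)[OH:2])=[CH:1]\N>>C[C:8]1([CH:1](N)[OH:2])C[C:7]1=O`: C7-C8 and C1-O2 have to be made, and C7-O2 has to be broken. A carbon-carbon bond forms, a carbon-oxygen bond forms, a carbon-oxygen bond breaks and a carbon-carbon double bond becomes a single bond: this pattern the step shares with the other members of its class, steps that start from one molecule, all from a public data set, all recomputed alike. The sorting looks at the changing bonds and at which of them share an atom, at nothing beyond in the molecule; the members hold up to 10 non-hydrogen atoms.

The starting material is an open-chain carboxylic acid. C7 is the acid carbon: it carries the carbonyl oxygen and the hydroxyl oxygen O2, and a methylene group links it to C8. C8 is an alkene carbon that also bears a methyl group. Its partner in the double bond, C1, bears an amino group and one hydrogen, and the molecule is an enamine as well as an acid. For the step to happen, C7 has to bond to C8, the alkene carbon one methylene away, and O2, with its hydrogen, has to pass from C7 to C1, the other alkene carbon. C8-C1 drops to a single bond. At the saddle point the reacting atoms C7, C8, C1 and O2 form a ring of four atoms. What is new in the product is a three-membered ring of C7, C8 and the methylene carbon: a cyclopropanone, with C7 as its carbonyl carbon and C8 as a quaternary carbon bearing the methyl group and C1. C1 is now a saturated carbon bearing the amino group, the hydroxyl group of O2 and one hydrogen.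

Gas phase, electronic energies, barriers from the minimum at the reactant end of the path; the geometries come from B3LYP-D3(BJ)/def2-SVP. At B3LYP/def2-SVP this step's barrier is 73.4 kcal/mol, at B3LYP-D3(BJ)/def2-SVP 72.8 kcal/mol: a move by -0.6 kcal/mol. The 125 steps of its class computed alike show -0.6 kcal/mol in the median for that change, eight of ten between -1.5 kcal/mol and +0.1 kcal/mol: this step lies inside that span. The class's median move, -0.6 kcal/mol, is smaller than the allowance, so it is the allowance that counts; what carries over to a next step computed alike is the barrier at B3LYP/def2-SVP plus the class's median, with an allowance of 0.9 kcal/mol, as an estimate of the barrier at B3LYP-D3(BJ)/def2-SVP: it held in eight of ten or more of these steps. On this step itself the barrier at B3LYP/def2-SVP lies 0.6 kcal/mol from the one at B3LYP-D3(BJ)/def2-SVP; the median added brings it to 72.8 kcal/mol, 0.0 kcal/mol away: within the allowance. This step belongs to the 125 steps counted.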